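Note to self, start with what sits on the reacting atoms. In `CC(=O)[CH:7]=[N+:5]=[N-:9]`, C7 carries one hydrogen and an acetyl group and is double-bonded to N5, the middle nitrogen of the chain, with a formal plus charge; N9, at the chain's end, has a formal minus charge and no other partner. In `C/[CH:6]=[N:2]/C`, C6 carries one hydrogen and a methyl group, N2 carries a methyl group, and these two methyls are drawn on opposite sides of the C6-N2 double bond. Written out, the step is `CC(=O)[CH:7]=[N+:5]=[N-:9].C/[CH:6]=[N:2]/C>>CC(=O)[C@H:7]1[N:5]=[N:9][N:2](C)[C@H:6]1C`. The step drawn here, read from left to right, is a 1,3-dipolar cycloaddition of a diazo compound to an imine. The product side is a single molecule, `CC(=O)[C@H:7]1[N:5]=[N:9][N:2](C)[C@H:6]1C`, with a five-membered ring of two carbons and three nitrogens in a row. Two bonds form: C7-C6 and N9-N2. C7-N5 drops to a single bond, and C6-N2 drops to a single bond. The ring's one double bond lies between N5 and N9, and the formal charges are gone. C7 ends up with hydrogen, the acetyl group, N5 and C6 as its four partners; C6 has hydrogen, its methyl group, N2 and C7. N2 is now bonded to three partners: its methyl group, C6 and N9. Both ring carbons are stereocentres in the product as drawn. Only the level of the energy changes: the geometries are those of B3LYP-D3(BJ)/def2-SVP; all energies are electronic energies in the gas phase; reaction energies are differences between the separate, relaxed molecules of the two sides. The reaction energy of this step is -17.0 kcal/mol at M06-2X/def2-TZVP, -20.7 kcal/mol at ωB97M-V/def2-TZVP; the shift is -3.7 kcal/mol. Among the 68 steps counted for this class, the shift has a median of -3.7 kcal/mol, eight of ten from -4.2 kcal/mol to -2.9 kcal/mol; among those counted, this step lies inside that span. For a further step in this class, the estimate of the reaction energy at ωB97M-V/def2-TZVP is the value at M06-2X/def2-TZVP less 3.7 kcal/mol, allowing 0.8 kcal/mol, as far as that span reaches from the median; such a margin covers the move from one level to the other and says nothing of the error left at the second. On this step -17.0 kcal/mol less 3.7 kcal/mol gives -20.7 kcal/mol, which is the value computed at ωB97M-V/def2-TZVP to the tenth.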